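As drawn, `C=[CH:7][C:8]1=[N:4][C:2]1(C)C` is a three-membered ring made of C8, N4 and C2. C8 is doubly bonded to N4 and carries a vinyl group through C7. C2 is the saturated ring carbon and carries two methyl groups. In the product `C=[CH:7][C:2](C)(C)[N+:4]#[C-:8]` the ring is gone: N4 remains attached to C2, C8 stands as the terminal carbon of an isocyanide unit on N4, and the vinyl group sits on C2. Reading one structure against the other, C2-C7 forms, while C2-C8 breaks and C8-C7 breaks. The whole change is `C=[CH:7][C:8]1=[N:4][C:2]1(C)C>>C=[CH:7][C:2](C)(C)[N+:4]#[C-:8]`.

From the structures alone, the forecaster reasoned that opening the small ring and gaining a carbon-nitrogen triple bond should push the reaction forward. It reasoned that the loss of two carbon-carbon bonds and the need for C7 to bridge C2 and C8 would cost energy. The forecaster thought the two methyl groups would support cationic character at C2, and it thought a vinyl group should migrate readily because its pi system could bridge. The forecaster concluded that the barrier would nonetheless not be cheap. The forecaster expected the ring bond C2-C8 to stretch first, as the weakest link, and it pictured the vinyl group swinging over only afterwards. Within that swing it expected C2-C7 to begin forming before C8-C7 was gone. The path would then have two distinguishable stages, and the forecaster expected its single transition state to sit midway.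

Two conventions are needed for what follows. On energies, unless something else is named, an energy here is an electronic energy at B3LYP-D3(BJ)/def2-SVP in the gas phase, and a barrier is counted from the minimum at the reactant end of the path. On bonding, by bond order is meant the Wiberg bond order in the IAO basis.

The place to look on the way up is the triangle C2, C8 and C7, and in particular the ring bond beside the bond that holds the vinyl group. In the calculation, 26% into the stretch of the path in which the bonds change, the electronic energy at B3LYP-D3(BJ)/def2-SVP in the gas phase stands at 48.4 kcal/mol above the minimum at the reactant end of the path; C2-C7 is 2.18 Å long (bond order 0.12), C2-C8 is 1.67 Å long (0.67), C8-C7 is 1.45 Å long (1.07).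

Where does the top of the path lie? According to the computed path, the transition state lies at 49% of the stretch of the path in which the bonds change. Regarding its position, the blind forecast that the transition state would be central does not hold: judged by how far the bond changes have come, the transition state is early. For the two bonds that are given up, at the transition state, C2-C8 is further along than C8-C7.

The height of that point comes out as a barrier of 56.5 kcal/mol in electronic energy above the minimum at the reactant end of the path at B3LYP-D3(BJ)/def2-SVP in the gas phase. A single-point energy on the same geometry yields a barrier of 55.4 kcal/mol in electronic energy above the minimum at the reactant end of the path at ωB97M-V/def2-TZVP//B3LYP-D3(BJ)/def2-SVP in the gas phase. The blind forecast of 38.0 kcal/mol for the barrier in electronic energy above the minimum at the reactant end of the path at B3LYP-D3(BJ)/def2-SVP in the gas phase was 18.5 kcal/mol too low.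

Beyond the summit the question is where the vinyl carbon stands between its old and its new partner, and what remains of the ring bond. On the product side, 75% into the stretch of the path in which the bonds change, the electronic energy at B3LYP-D3(BJ)/def2-SVP in the gas phase stands at 41.9 kcal/mol above the minimum at the reactant end of the path; C2-C7 is 1.61 Å long (bond order 0.86), C2-C8 is 1.90 Å long (0.22), C8-C7 is 1.88 Å long (0.35).

What remains is how the three changes are spread along the path. For the ring bond, C2-C8 is half changed at 46% of the stretch of the path in which the bonds change; for the new bond, C2-C7 is half changed at 53% of that stretch; and for the bond to the migrating group, C8-C7 is half changed at 64% of that stretch. As to the number of stages, the blind forecast that the path would run in two stages does not hold: along the path the bonds change in one stage. Concerning the sequence within the migration, the forecast that C2-C7 would change before C8-C7 along the path has the numbers leaning for it: they put C2-C7 ahead, though not by enough on every measure for a firm call.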